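`O=[S@@:7]1[CH2:5][CH:1]=[CH:6][CH2:9][O:8]1>>O=[S:7]=[O:8].[CH2:5]=[CH:1][CH:6]=[CH2:9]`

`C[C:1]1=[CH:6][CH2:9][O:8][S@:7](=O)[CH2:5]1>>C[C:1]([CH:6]=[CH2:9])=[CH2:5].O=[S:7]=[O:8]`

Each of the two reactions drawn here, read from left to right, is a retro-hetero-Diels-Alder loss of sulfur dioxide from a sultine to a diene.

A single substituent separates the two structures: C1 carries a hydrogen atom in the hydrogen member and a methyl group in the methyl member. Each molecule is a ring of six atoms, running S7, C5, C1, C6, C9, O8 and back to S7, with a C1-C6 double bond; S7 also carries a doubly bonded oxygen outside the ring. In both members, two bonds break: C5-S7 and C9-O8. C5-C1 rises to a double bond, C6-C9 rises to a double bond, O8-S7 rises to a double bond, and C1-C6 drops to a single bond. The methyl group sits on C1, an atom that keeps both its ring neighbours and is bonded directly to C5, one end of the breaking C5-S7 bond. S7 and its two oxygen atoms leave as sulfur dioxide. The four carbon atoms C5, C1, C6 and C9 form an open-chain diene: butadiene from the hydrogen member, and the same chain with the methyl group on C1 from the methyl member.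

The zero of both barriers is the reactant at its lowest located minimum; both media use one set of geometries, optimised in the gas phase; the kind of energy and the level stay the same throughout: electronic energy, at B3LYP-D3(BJ)/def2-SVP; no lower barrier is named where the two lie within 1.0 kcal/mol.

The hydrogen member comes to a barrier of 21.5 kcal/mol in the gas phase, the methyl member to one of 19.4 kcal/mol; the methyl member's is the lower by 2.1 kcal/mol.

In a conductor-like polarizable continuum model of acetonitrile the barrier is 21.3 kcal/mol for the hydrogen member and 19.0 kcal/mol for the methyl member; the methyl member's is the lower by 2.3 kcal/mol.

Set against the gas phase, the conductor-like model of acetonitrile moves the hydrogen member's barrier by -0.2 kcal/mol and the methyl member's by -0.4 kcal/mol: the gap (the methyl member's barrier less the hydrogen member's) goes from -2.1 kcal/mol to -2.3 kcal/mol and so moves by 0.2 kcal/mol.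

For the 240 pairs counted in this class, which 221 reactions make up, barriers move by 0.5 kcal/mol in the median, gaps by 0.3 kcal/mol, each taken without its sign; in eight of ten pairs the gap moves by 0.7 kcal/mol at most; among the 117 pairs with a called gap in the gas phase the order is the same in the conductor-like model of acetonitrile for 109, the other way round for none and too close to call for 8; this pair is among those counted.

For a further pair of this class, take the gap in the gas phase as the estimate of the gap in the conductor-like model of acetonitrile, usually to within 0.7 kcal/mol; a single barrier moves further, though by less than twice as much: 0.5 kcal/mol in the median against 0.3 kcal/mol; these numbers are on the change of medium alone, not on how true the continuum model is.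

For this pair the gap's move is 0.2 kcal/mol: within the 0.7 kcal/mol that covers eight cases of ten; and the order stands: the lower barrier is the methyl member's in the gas phase and in the conductor-like model of acetonitrile.

How often such an estimate holds was counted on some computed cases of the class; for further cases it may hold less often.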